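`N[N:5]([NH:2][OH:9])[CH3:7]`

The reacting atoms of this case form a ring of five at the transition state: C7, N5, N2, O9 and H9. In the reactant `N[N:5]([NH:2][OH:9])[CH3:7]` the methyl carbon C7 is bonded to N5, N5 is bonded to N2, N2 carries the hydroxyl oxygen O9, and O9 carries H9. The ring is completed by the contact between H9 and C7, the two atoms that are unbonded in the reactant. The whole step is written `N[N:5]([NH:2][OH:9])[CH3:7]>>[CH4:7].[NH2+]=[N:5][NH:2][O-:9]`.

Reading the drawn structures gives the list of changes. C7-N5 breaks, O9-H9 breaks, and C7-H9 forms. The products are methane, `C`, and a charged-separated fragment, `[NH2+]=[N:5][NH:2][O-:9]`, drawn with a negative formal charge on O9 and a positive one on the terminal nitrogen.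

Three questions remain open once the structures have been read. Where along the path does the transition state lie? Does the hydrogen leave O9 and arrive at C7 in one motion, or in two? And how high is the barrier?

Two conventions are needed to follow the path. For the bonds, by bond order is meant the Wiberg bond order in the IAO basis. For the energies, energies are given in electronic energy at B3LYP-D3(BJ)/def2-SVP in the gas phase, unless something else is named, and a barrier is counted from the minimum at the reactant end of the path.

The place to begin is near the reactant end, and the quantities to look at there are the separation between the methyl carbon and the hydroxyl hydrogen and the length of the bond that holds the methyl group. In the calculation, at 3% of the stretch of the path in which the bonds change the electronic energy at B3LYP-D3(BJ)/def2-SVP in the gas phase is 17.9 kcal/mol above the minimum at the reactant end of the path, with C7-H9 at 2.12 Å (bond order 0.02), C7-N5 at 1.74 Å (0.88), O9-H9 at 0.97 Å (0.85).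

The next thing to examine is the middle of the stretch, again through the same three bonds: the distance of the methyl carbon from its nitrogen, the position of the hydrogen between oxygen and carbon, and the energy that belongs to this arrangement. Here at 50% of that stretch the energy is 44.3 kcal/mol, with C7-H9 at 1.75 Å (bond order 0.18), C7-N5 at 2.25 Å (0.53), O9-H9 at 1.03 Å (0.71).

The position of the saddle point can now be given: the transition state comes at 60% of the stretch of the path in which the bonds change. A second description is available from the bonds themselves, namely that judged by how far the bond changes have come, the transition state is central. As to what has moved by then, C7-N5 is further along than C7-H9 at the transition state, and at the transition state, C7-N5 is further along than O9-H9.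

The question about the hydrogen concerns only the two bonds to H9. The computed path shows that along the path C7-H9 and O9-H9 change together.

There remains the height of the saddle point. The path itself has a 45.9 kcal/mol barrier in electronic energy above the minimum at the reactant end of the path at B3LYP-D3(BJ)/def2-SVP in the gas phase. A single-point evaluation on the same geometries yields a 55.4 kcal/mol barrier in electronic energy above the minimum at the reactant end of the path at ωB97M-V/def2-TZVP//B3LYP-D3(BJ)/def2-SVP in the gas phase.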